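Bonds to account for in `C[C@@H:2]1[C:8](=[O:3])[CH2:7][CH:6]=[C:1]1c1ccc(Cl)cc1>>C/[CH:2]=[C:1](/c1ccc(Cl)cc1)[CH:6]=[CH2:7].[C-:8]#[O+:3]`: C2-C8 and C7-C8 break, and none forms. The step drawn here, read from left to right, is a cheletropic loss of carbon monoxide from a cyclic ketone to a diene. The reactant has five carbons in its ring and one ring double bond. The carbonyl carbon C8 carries O3 and stands between C2 and C7. C7 is a methylene carbon bonded to C6, and C6 is double-bonded to C1. C1 carries a para-chlorophenyl group and is bonded to C2, the one stereocentre of the reactant, which carries a methyl group and a hydrogen. The products are carbon monoxide, made of C8 and O3, and a diene with the chain C2, C1, C6, C7. In the diene, C2-C1 rises to a double bond, with the methyl group trans to the para-chlorophenyl group across it. C6-C7 rises to a double bond as well, ending in a terminal methylene, and C1-C6 drops to a single bond. C8-O3, drawn double in the ketone, is drawn triple in carbon monoxide, with a formal negative charge on C8 and a formal positive charge on O3. Every barrier is taken from the reactant at its lowest located minimum; one level serves throughout, B3LYP-D3(BJ)/def2-SVP, and the energies are electronic; the geometries are those optimised in the gas phase, and a solvent model enters by single-point energies on them. For this step the calculation gives a barrier of 57.0 kcal/mol in the gas phase and of 58.1 kcal/mol in a conductor-like polarizable continuum model of toluene: the change of medium shifts the barrier by +1.1 kcal/mol. Taking the 453 counted steps of the class together, the shift of the barrier has +1.1 kcal/mol as its median and +0.6 kcal/mol to +1.4 kcal/mol as the span of eight in ten; this step, itself counted, lies within that span. For a further step that belongs to this class, add 1.1 kcal/mol to the value in the gas phase, and the result estimates that step's barrier in the conductor-like model of toluene; the margin that goes with the estimate is 0.5 kcal/mol (so far does the span reach from its median); the margin speaks of the shift alone and leaves open whether the continuum model is right. Put to this step, the rule gives 57.0 kcal/mol plus 1.1 kcal/mol, or 58.1 kcal/mol: to the tenth the barrier computed in the conductor-like model of toluene; without the 1.1 kcal/mol of the rule the gap is 1.1 kcal/mol.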